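I start with the ring of six reacting atoms in `Fc1cccc([C@@H:6]([CH:7]=[CH2:9])[O:1][C:3](C(Cl)(Cl)Cl)=[NH:8])c1>>Fc1cccc(/[CH:6]=[CH:7]\[CH2:9][NH:8][C:3](C(Cl)(Cl)Cl)=[O:1])c1`. Walking round it, I pass O1, C3, N8, C9, C7 and C6, and then I am back at O1. As drawn, from left to right, this step is a [3,3]-sigmatropic rearrangement of an allylic imidate to an amide (the Overman type).

Now the bonds, straight from the drawing. On the right of the arrow N8 is bonded to C9, so N8-C9 forms. O1 has parted from C6, so O1-C6 breaks. C3-O1 rises to a double bond and N8-C3 drops to a single bond. At the other end of the ring, C6-C7 rises to a double bond and C7-C9 drops to a single bond. The trichloromethyl group on C3 and the fluorophenyl ring on C6 stand outside the ring of reacting atoms. At the saddle point, the ring is a chair.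

Three things are open. How high is that saddle point? What becomes of the number as I go from one kind of energy to the next? And from which point do I count?

I need a convention before any number. The level is ωB97M-V/def2-TZVP//B3LYP-D3(BJ)/def2-SVP in the gas phase and the energies are given in electronic energy, unless something else is named; a barrier is counted from the reactant at its lowest located minimum. The bare climb comes out as a 36.2 kcal/mol barrier in electronic energy above the reactant at its lowest located minimum at ωB97M-V/def2-TZVP//B3LYP-D3(BJ)/def2-SVP in the gas phase.

That is my reference, and I take the kinds of energy one at a time. Zero-point energy is the vibrational energy that a molecule keeps even in its ground state. With this term included, the calculation arrives at a 35.1 kcal/mol barrier in electronic energy with zero-point energy above the reactant at its lowest located minimum at ωB97M-V/def2-TZVP//B3LYP-D3(BJ)/def2-SVP in the gas phase. Going from electronic energy to electronic energy with zero-point energy at B3LYP-D3(BJ)/def2-SVP in the gas phase lowers the barrier, counted from the reactant at its lowest located minimum, by 1.1 kcal/mol.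

Enthalpy is my next stop. Here I get a 34.7 kcal/mol barrier in enthalpy above the reactant at its lowest located minimum at ωB97M-V/def2-TZVP//B3LYP-D3(BJ)/def2-SVP in the gas phase. Going from electronic energy to enthalpy at B3LYP-D3(BJ)/def2-SVP in the gas phase lowers the barrier, counted from the reactant at its lowest located minimum, by 1.5 kcal/mol.

Free energy comes next, and I keep the harmonic treatment for now. The computed value is a 37.4 kcal/mol barrier in free energy (harmonic, 1 atm) above the reactant at its lowest located minimum at ωB97M-V/def2-TZVP//B3LYP-D3(BJ)/def2-SVP in the gas phase. Going from electronic energy to free energy (harmonic, 1 atm) at B3LYP-D3(BJ)/def2-SVP in the gas phase raises the barrier, counted from the reactant at its lowest located minimum, by 1.2 kcal/mol.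

Next I swap the treatment of the low modes. That step brings me to a 36.3 kcal/mol barrier in free energy (low modes after Grimme, 1 atm) above the reactant at its lowest located minimum at ωB97M-V/def2-TZVP//B3LYP-D3(BJ)/def2-SVP in the gas phase. Going from electronic energy to free energy (low modes after Grimme, 1 atm) at B3LYP-D3(BJ)/def2-SVP in the gas phase moves the barrier, counted from the reactant at its lowest located minimum, by 0.1 kcal/mol, which counts as about the same.

The standard state is my last switch. With the harmonic treatment I write down a 37.4 kcal/mol barrier in free energy (harmonic, 1 M) above the reactant at its lowest located minimum at ωB97M-V/def2-TZVP//B3LYP-D3(BJ)/def2-SVP in the gas phase. With the low modes after Grimme I write down a 36.3 kcal/mol barrier in free energy (low modes after Grimme, 1 M) above the reactant at its lowest located minimum at ωB97M-V/def2-TZVP//B3LYP-D3(BJ)/def2-SVP in the gas phase.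

Now the starting point of the count. The minimum at the reactant end of the path is a starting point of its own. Counted from it, the step has a 36.2 kcal/mol barrier in electronic energy above the minimum at the reactant end of the path at ωB97M-V/def2-TZVP//B3LYP-D3(BJ)/def2-SVP in the gas phase.

Where does the step lead? I get a reaction energy of -17.0 kcal/mol in electronic energy between the minima at the two ends of the path at ωB97M-V/def2-TZVP//B3LYP-D3(BJ)/def2-SVP in the gas phase. I also note a reaction energy of -21.0 kcal/mol in electronic energy between the minima at the two ends of the path at B3LYP-D3(BJ)/def2-SVP in the gas phase.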